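In this case the forecaster had the drawn structures before it, together with the bonds that change, the level and the medium, and it had none of the calculated numbers. The reaction as drawn is `N(=C\c1oc(cc1)[N+]([O-])=O)/Nc1n2ccnc2n[c:5]([Cl:8])c1.C1C[NH:1]CC1>>c1nc2n(c(N/N=C/c3oc([N+]([O-])=O)cc3)c[c:5]([NH+:1]3CCCC3)n2)c1.[Cl-:8]`.

As drawn, the step is an attack by a neutral amine on a chlorine-bearing heteroaryl carbon.

On the left, C5 is a ring carbon that bears Cl8, and N1 is the ring nitrogen of the pyrrolidine and bears one hydrogen. On the right, N1 is bonded to C5, keeps its hydrogen and carries a positive formal charge, and a chloride ion stands beside it. Two bonds change: C5-N1 forms and C5-Cl8 breaks.

The forecaster reasoned that the step would separate charge in the gas phase because no base would remove the proton. It reasoned that the ring nitrogen next to C5 would activate that carbon. The fused imidazole part was thought to pull further density out of the ring. The forecaster judged pyrrolidine to be a compact and strongly nucleophilic amine. The forecaster pictured the hydrogen on N1 turning toward the leaving chlorine, and it expected that contact to lower the cost of separating charge. The forecaster argued that the first attraction between the two molecules would offset part of the climb. The barrier was expected to stay below that of an unactivated aryl chloride. The forecaster concluded that chloride character in the gas phase would demand a strong stretch of C5-Cl8. It expected C5-N1 to be fairly advanced at the transition state because the amine would have to push the chloride out.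

A neural network potential named OrbMol v2 produced both energies and geometries. The zero is the separate molecules, in gas-phase electronic energy. GFN2-xTB supplied both the charges and the Wiberg bond orders.

How large is the barrier? The computation returns a 13.0 kcal/mol barrier, and the blind guess of 23.0 kcal/mol for the barrier lay 10.0 kcal/mol too high. The path started from one initial conformer.

How far have the two bonds changed at the saddle point? The computed bonding there comprises a C5-N1 bond order of 0.57 at the saddle and a C5-Cl8 bond order of 0.79.

Now the lengths. For the bond to chlorine the computation finds C5-Cl8 at 1.74 Å at the reactant end. Next comes C5-Cl8 measuring 1.89 Å in the transition structure, and the forecast of 2.20 Å for C5-Cl8 ended up 0.31 Å too long. For the new bond the computation returns C5-N1 of length 1.46 Å at the path's product end. Against that figure stands C5-N1 measuring 1.74 Å at the saddle, and the forecast of 1.75 Å for C5-N1 ended up 0.01 Å too long. The potential was built to copy ωB97M-V in def2-TZVPD. To agree with DFT on steps of this kind, the energy of the saddle point was lowered by three tenths of a kcal/mol. The drawing leaves out a hydrogen bond from a hydrogen on nitrogen of the substrate to N1, present at the start.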